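Which barrier, which bond lengths and which kind of transition state belong to the step `C/[CH:2]=[CH:8]/[CH:4]=[CH:3]/Cl.Clc1ccccc1[CH:5]=[O:9]>>C[C@@H:2]1[CH:8]=[CH:4][C@H:3](Cl)[O:9][C@@H:5]1c1ccccc1Cl`?

The forecaster reasoned from the structures that a plain aldehyde was a weak partner for a diene, and that the barrier should stand well above that of an all-carbon cycloaddition with an electron-poor alkene. As drawn, from left to right, this step is a hetero-Diels-Alder reaction of a diene with a heterodienophile. Partner A is `C/[CH:2]=[CH:8]/[CH:4]=[CH:3]/Cl`, which bears C2, C3, C4 and C8, and partner B is `[O:9]=[CH:5]c1ccccc1Cl`, which bears C5 and O9.

Partner A carries a methyl group on C2 and a chlorine on C3, and partner B carries an aryl ring with an ortho chlorine on C5. Two bonds form: C2-C5 and C3-O9. The product ring has six members, C2, C8, C4, C3, O9 and C5. C8-C4 rises to a double bond. C2-C8 drops to a single bond, C4-C3 drops to a single bond, and C5-O9 drops to a single bond.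

The forecaster reasoned that the methyl group made C2 the more electron-rich terminus of the diene, which is probably mistaken, as a terminal methyl group pushes π density towards the far terminus, here C3. It reasoned that the chlorine withdrew density from C3 and, probably also mistakenly, that this made that terminus a poor partner for oxygen; an electron-poor carbon is usually a better match for the electron-rich carbonyl oxygen. The forecaster judged C5 to be the electrophilic end of the carbonyl group. The forecaster concluded that these polarities reinforced each other. C2-C5 should therefore run ahead of C3-O9 at the transition state. The forecaster expected the carbon-carbon bond to be fairly well developed there and the carbon-oxygen bond to lag. The average progress of the two bonds should be intermediate, and the transition state should count as central. The forecaster expected the chlorine on the aryl ring to push the barrier up slightly.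

Now the calculation, beginning at the saddle point. The optimised structure has a single imaginary frequency of 546i cm-1. C2-C5 makes up 55% of the stretching of the two forming bonds in the imaginary mode, and C3-O9 makes up 45% of the stretching of the two forming bonds in the imaginary mode. The new carbon-carbon bond stands at a C2-C5 distance of 2.07 Å at the transition state. The forecast of 2.02 Å for C2-C5 proved 0.05 Å too short, which counts as a hit. The carbon-oxygen contact comes to a C3-O9 distance of 1.92 Å. The forecast of 2.48 Å for C3-O9 proved 0.56 Å too long. The path ends with a C2-C5 distance of 1.55 Å at the product end of the path and a C3-O9 distance of 1.37 Å.

How far have the bonds come? By bond order is meant the Wiberg bond order in the IAO basis, at B3LYP-D3(BJ)/def2-SVP. The bond order of C2-C5 at the transition state, 0.47, and that of C3-O9, 0.43, are about the same. Within partner A the saddle point has a C8-C4 bond order of 1.49 at the transition state, a C2-C8 bond order of 1.34 and a C4-C3 bond order of 1.35. Partner B has a C5-O9 bond order of 1.35. C2-C5 has covered 48% of the way to its product bond order, and C3-O9 has covered 40% of the way to its product bond order. On average the two forming bonds stand at 44% of their change in bond order. The blind forecast that the transition state would be central holds: the saddle point is central.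

On the frontier orbitals, the gap from the HOMO of partner B to the LUMO of partner A at B3LYP-D3(BJ)/def2-SVP, 6.2 eV, is larger than the gap from the HOMO of partner A to the LUMO of partner B at B3LYP-D3(BJ)/def2-SVP, 4.0 eV.

Next the energies. Unless the sentence names something else, read every energy as electronic energy at ωB97M-V/def2-TZVP on geometries from B3LYP-D3(BJ)/def2-SVP in the gas phase and every barrier as measured from the separated molecules. For the cost of reaching the saddle-point geometry, the electronic distortion energy of partner B at B3LYP-D3(BJ)/def2-SVP in the gas phase, 15.3 kcal/mol, is smaller than that of partner A, 30.6 kcal/mol. Against that cost stands an electronic interaction energy of -27.1 kcal/mol between the two distorted partners at the transition state at B3LYP-D3(BJ)/def2-SVP in the gas phase. The step as a whole carries a -24.3 kcal/mol reaction energy between the separate, relaxed molecules of the two sides, in electronic energy at ωB97M-V/def2-TZVP//B3LYP-D3(BJ)/def2-SVP in the gas phase. A first figure for the climb is a barrier that comes to 18.9 kcal/mol above the separated molecules, in electronic energy at B3LYP-D3(BJ)/def2-SVP in the gas phase. The answer to the question is a barrier that comes to 23.8 kcal/mol above the separated molecules, in electronic energy at ωB97M-V/def2-TZVP//B3LYP-D3(BJ)/def2-SVP in the gas phase. The blind forecast of 29.0 kcal/mol for the barrier in electronic energy above the separated molecules at ωB97M-V/def2-TZVP//B3LYP-D3(BJ)/def2-SVP in the gas phase proved 5.2 kcal/mol too high.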